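Which bonds change in this step, `COC[C:7]#[N+:3][CH-:8]/[CH:4]=[CH:2]\[CH3:6]>>COC/[CH:7]=[N:3]/[CH:8]=[CH:4]\[CH:2]=[CH2:6]`, and what are the molecules on its two sides?

H6-C7 is the new bond and H6-C6 is the bond that breaks. As drawn, from left to right, this step is a [1,6] shift of hydrogen from a methyl group, cis to the dipole on the far carbon of the vinyl group, to the nitrile carbon of a C-vinyl nitrile ylide, giving a 2-azatriene. On the reactant side stands the ylide: C7 carries a methoxymethyl group and is triple-bonded to N3, which bears the positive charge. N3 is joined to C8, which bears the negative charge and one hydrogen. C8 is bonded to C4, C4 is double-bonded to C2, and C2 holds the methyl carbon C6. On the product side stands the azatriene, with no formal charges: C7 bears the former H6 and is double-bonded to N3. C4-C8 rises to a double bond, C2-C4 drops to a single bond, and C6-C2 rises to a double bond, which leaves C6 as a terminal methylene carbon.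

The energies are electronic, in the gas phase; by reaction energy is meant the difference between the reactant and the product, each at its lowest located minimum; the two levels differ in how the energy is computed, not in the structures: the geometries are those of B3LYP-D3(BJ)/def2-SVP. At B3LYP-D3(BJ)/def2-SVP this step's reaction energy is -22.3 kcal/mol; at ωB97M-V/def2-TZVP it is -26.7 kcal/mol: the reaction energy shifts by -4.4 kcal/mol. For this class (166 counted steps), the same change of level shifts the reaction energy by -4.0 kcal/mol in the median, by -5.5 kcal/mol to -2.6 kcal/mol in eight of ten; this step, not one of those counted, lies inside that span. For a further step of this class, the estimate of the reaction energy at ωB97M-V/def2-TZVP is the value at B3LYP-D3(BJ)/def2-SVP less 4.0 kcal/mol, with a margin of 1.5 kcal/mol, as far as that span reaches from the median; such a margin covers the move from one level to the other and says nothing of the error left at the second. For this step the rule yields -22.3 kcal/mol less 4.0 kcal/mol, that is -26.3 kcal/mol, against -26.7 kcal/mol at ωB97M-V/def2-TZVP; the difference, 0.4 kcal/mol, is inside the margin; the rule aside, 4.4 kcal/mol separates the value at B3LYP-D3(BJ)/def2-SVP from the value at ωB97M-V/def2-TZVP.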